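How do I think through this ring closure, `COC(OC)[C:6]#[N+:5][N-:3][CH:1]=[CH2:8]>>COC(OC)[C:6]1=[N:5][N:3]=[CH:1][CH2:8]1`, starting from the drawing?

Begin with what sits on the atoms that react. C6 carries a dimethoxymethyl group, a carbon with two methoxy groups and one hydrogen. At the other end of the chain, C8 is a methylene end with two hydrogens, and its neighbour C1 has one hydrogen. Between them lies a bare chain of two nitrogens: N5 has the formal plus charge and N3 the formal minus charge.

As drawn, from left to right, this step is a 1,5-electrocyclisation of an N-vinyl nitrile imine.

Now count what has to change. One bond forms, C6-C8. The product has a five-membered ring of three carbons and two nitrogens, and its formal charges are gone. The drawing also demands a reshuffle around that ring: C1-C8 drops to a single bond, N3-C1 rises to a double bond, and C6-N5 goes from a triple bond to a double bond. That leaves several questions open. How close are C6 and C8 at the saddle point? How far has the new bond come, and how far have the others moved? Does either end of the new bond change its charge? How high is the climb, and where does the step end?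

Take the distance. The optimised saddle point has C6-C8 measuring 2.39 Å at the transition state, and the finished ring has C6-C8 measuring 1.50 Å at the product end of the path.

For the bonding, bond orders are Wiberg bond orders in the IAO basis and charges are IAO charges, at B3LYP-D3(BJ)/def2-SVP. The saddle point has C6-C8 with a bond order of 0.33 at the transition state, and C6-C8 stands at 26% of its change in bond order. Around the chain it shows C6-N5 with a bond order of 2.03 and N3-N5 with a bond order of 1.35. The vinyl end shows C1-C8 with a bond order of 1.57 and N3-C1 with a bond order of 1.34. This is an early transition state, and the path runs in one stage.

What about the two carbons that join? The reactant has a charge of -0.06 e on C6 at the reactant end of the path and a charge of -0.34 e on C8. The saddle point has a charge of 0.02 e on C6 at the transition state and a charge of -0.36 e on C8.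

Now the energies, where the level is M06-2X/def2-TZVP//B3LYP-D3(BJ)/def2-SVP in the gas phase and the energies are given in free energy (harmonic, 1 M), unless something else is named; a barrier is counted from the minimum at the reactant end of the path. The calculation gives a barrier in free energy (harmonic, 1 M) above the minimum at the reactant end of the path at M06-2X/def2-TZVP//B3LYP-D3(BJ)/def2-SVP in the gas phase that comes to 17.7 kcal/mol.

What does a continuum medium do to the climb? Going from the gas phase to the SMD (solvation model based on density) continuum model of acetonitrile at B3LYP-D3(BJ)/def2-SVP, in electronic energy, moves the barrier, counted from the reactant at its lowest located minimum, by 0.9 kcal/mol, which counts as about the same.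

The step ends with a reaction energy in free energy (harmonic, 1 M) between the minima at the two ends of the path at M06-2X/def2-TZVP//B3LYP-D3(BJ)/def2-SVP in the gas phase that comes to -42.3 kcal/mol.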